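Two starting structures open this case: `N[C:1](N)([NH:12]O)[CH3:5]`, the molecule of the first reaction, and `C[C@H:6]1C[NH:4][C:10](=O)[O:2]1`, the molecule of the second reaction. The molecule of the first reaction is an open chain and holds no ring. Its centre is C1, a saturated carbon with four neighbours: the methyl carbon C5, two amino nitrogens and N12. N12 in turn carries a hydroxyl group and one hydrogen, H12, so the fourth substituent on C1 is a hydroxyamino group. Six heavy atoms make up the molecule: two carbons, three nitrogens and one oxygen. Counted off the drawing, it has nine bonds to hydrogen: three on the methyl group, four on the two amino groups, the one from N12 to H12 and the one of the hydroxyl group. No atom bears a formal charge.

The molecule of the second reaction is a ring of five atoms: O2, C10, N4, a methylene carbon and C6. It is a cyclic carbamate: C10 stands between the ring oxygen O2 and the ring nitrogen N4, and it bears a carbonyl oxygen outside the ring. N4 carries one hydrogen. C6 is bonded to O2 and to the methylene carbon, carries a methyl group and a hydrogen, and is drawn as a stereocentre. Seven heavy atoms make up this molecule: four carbons, one nitrogen and two oxygens. Seven bonds to hydrogen can be counted: three on the methyl group, one on C6, two on the methylene carbon and one on N4. Here too no atom bears a formal charge.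

The first reaction runs in full as `N[C:1](N)([NH:12]O)[CH3:5]>>N[C:1](N)=[N:12]O.[CH4:5]`. Two molecules stand on the right. One is methane, built from the methyl carbon C5 and the hydrogen H12 with the three hydrogens that C5 already had. The other keeps C1 with both amino groups, and N12 with its hydroxyl group. Four bonds change. C5-H12 forms. N12-H12 breaks. C1-C5 breaks. C1-N12 rises to a double bond. Read along the drawing, H12 passes from N12 to C5, and C5 parts from C1. C1 thus ends with three neighbours where it began with four, and N12 ends with two where it began with three. What is there at the end that was absent at the start is a carbon-nitrogen double bond and a fourth hydrogen on C5. The atoms C1, C5, H12 and N12 are the reacting atoms, and at the transition state they form a ring of four atoms.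

The second reaction runs in full as `C[C@H:6]1C[NH:4][C:10](=O)[O:2]1>>C[C@H:6]1C[NH:4]1.O=[C:10]=[O:2]`. Again two molecules stand on the right. One is carbon dioxide, built from C10, O2 and the carbonyl oxygen. The other is a three-membered ring of C6, the methylene carbon and N4, with the methyl group still on C6 and the hydrogen still on N4. Four bonds change here as well. C6-N4 forms. C6-O2 breaks. N4-C10 breaks. C10-O2 rises to a double bond. Seen along this drawing, C10 with both its oxygens parts from the ring, and C6 and N4 close up on each other. The five-membered ring of the start is gone at the end, and a three-membered ring stands in its place. The atoms C6, N4, C10 and O2 are the reacting atoms, and at the transition state they too form a ring of four atoms. All four are heavy atoms. Each of the seven bonds to hydrogen on the left appears again on the right.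

Laid next to each other, the two drawings have the same bookkeeping. Each sends one molecule to two. In each, one bond forms, two bonds break and one bond rises to a double bond. In each, the part that departs holds a single carbon: methane in the first reaction, carbon dioxide in the second. The drawings part ways elsewhere, and in several respects. The first reaction starts from an open chain and ends with no ring; the second reaction starts from a ring and ends with a ring. The first reaction moves a hydrogen from a nitrogen to a carbon; the second reaction moves no hydrogen at all. The two bonds that break are a bond from carbon to carbon and a bond from nitrogen to its hydrogen in the first reaction, and a carbon-oxygen bond and a nitrogen-carbon bond in the second. The groups differ as well: three nitrogens and a hydroxyl group on the one side, one nitrogen, a carbonyl group and a ring oxygen on the other. Held against both drawings, one or more of the bonds that form or break in the first reaction end at a hydrogen atom, in the second reaction none does; both start from one molecule and end as more than one; the two are paired because their electronic barriers lie within 5.0 kcal/mol, their heavy atoms within three, they share no molecule and are not of one class.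

The level is ωB97M-V/def2-TZVP on geometries from B3LYP-D3(BJ)/def2-SVP in the gas phase throughout; each barrier is counted from the minimum at the reactant end of the path. Zero-point and thermal terms come from a frequency calculation at B3LYP-D3(BJ)/def2-SVP, at 298.15 K. From electronic energy to free energy, the first reaction's barrier in kcal/mol reads 76.6 (electronic energy), 70.5 (zero-point energy added), 71.4 (enthalpy), 69.2 (free energy, harmonic, 1 atm), 69.4 (free energy, low modes after Grimme, 1 M). The barrier of the second reaction, kind by kind, in kcal/mol: 75.5 (electronic energy), 72.0 (with zero-point energy), 72.3 (enthalpy), 71.7 (free energy, harmonic, 1 atm), 71.7 (free energy, low modes after Grimme, 1 M).

Each left-hand side holds one uncharged molecule, and each right-hand side holds two. A move of the standard state from 1 atm to 1 M changes neither free-energy barrier: one species goes in and one saddle point comes out in each reaction. What is left of the last step once the standard state is set aside, +0.2 in the first reaction and 0.0 kcal/mol in the second, is the low modes' treatment after Grimme.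

The first reaction's barrier is the higher by 1.1 kcal/mol in electronic energy and the lower by 2.3 kcal/mol in free energy (low modes after Grimme, 1 M): the two have changed places. Zero-point energy gives -2.6, the step to enthalpy +0.6, the step to free energy -1.6 and the last step +0.2 kcal/mol to the first reaction's barrier less the second's: in sum -3.4 kcal/mol, from +1.1 kcal/mol in electronic energy to -2.3 kcal/mol in free energy (low modes after Grimme, 1 M); a plus raises the first reaction's barrier against the second's. Of the four steps zero-point energy moves the gap most; that step leads in 81 of every 100 pairs of this kind (a hydrogen at the changing bonds in one reaction alone; both from one molecule to more than one) drawn as this one is, computed alike, in which one step leads at all; the parts of zero-point energy and of the step to enthalpy have opposite signs. With zero-point energy the first reaction's barrier changes by -6.1 and the second reaction's by -3.5 kcal/mol: the lower step, by 2.6 kcal/mol, is the first reaction's.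

The bond N12-H12 joins H12 to the nitrogen of the hydroxyamino group, the substituent on C1 that also bears the hydroxyl group. Above 2,500 cm-1 the first reaction has nine modes in the reactant and eight at the saddle point, the second seven and seven; in both the first count equals the number of bonds to hydrogen atoms; N12-H12, the one bond to hydrogen that breaks in the first reaction, stands beside one such mode that is missing at its saddle point; the second reaction has no bond to hydrogen that breaks and keeps every such mode. The first reaction's zero-point step has -5.0 from the modes above 2,500 cm-1 and -1.1 kcal/mol from all other modes together, the second's +0.2 and -3.7 kcal/mol: the part of the modes above 2,500 cm-1 is the lower in the first reaction, by 5.2 kcal/mol. The open-chain molecule carries a hydrogen among its reacting atoms: the zero-point step is the lower where a hydrogen is among the atoms whose bonds form or break, as in 82 of 100 pairs of this kind; here every pair of the kind is counted, whichever step leads, and only the two zero-point steps are compared. Stretches of bonds to hydrogen make up the modes above 2,500 cm-1; the first reaction's saddle point has one such stretch fewer than the reactant, that of the bond to hydrogen that breaks, and that stretch's zero-point energy comes off the barrier; the modes above 2,500 cm-1 put 5.2 kcal/mol between the two zero-point steps, and all other modes together take back 2.6 kcal/mol of it.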